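`FC(F)CC[S@@H+:4][SiH2-:8]`

Si8-H4 has to form and S4-H4 has to break, and the step as drawn is `FC(F)CC[S@@H+:4][SiH2-:8]>>FC(F)CC[S:4][SiH3:8]`. As drawn, from left to right, this step is a shift of a hydrogen from sulfur to silicon in the Lewis adduct of a silylene with a single thiol molecule, the second half of the insertion into the S-H bond, computed in the gas phase.

I read the left side atom by atom. S4 carries H4, Si8 and a carbon chain, and it bears a formal plus charge. Si8 carries two hydrogens besides its bond to S4, and it bears a formal minus charge. The chain has two methylene groups, and then a carbon with two fluorines on it.

Now the right side. S4 has two neighbours there, the chain and Si8. Si8 has three hydrogens, and H4 is one of them. The formal charges are gone from the drawing. Si8 and S4 stay joined on both sides, so H4 moves from one of two bonded atoms to the other. The chain stays as drawn on both sides. I set it aside and keep my eyes on H4, S4 and Si8.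

I fix my terms before I walk the path. For everything below, unless the sentence names something else, read every energy as electronic energy at B3LYP-D3(BJ)/def2-SVP in the gas phase and every barrier as measured from the minimum at the reactant end of the path. By bond order is meant the Wiberg bond order in the IAO basis, by charge the IAO charge.

The path runs in one stage. I walk it from the reactant end, one stop at a time. My opening stop is at the start of the stretch, and I look at H4 with its two partners, Si8 and S4. 1% of the way along the stretch of the path in which the bonds change, the electronic energy at B3LYP-D3(BJ)/def2-SVP in the gas phase lies 7.5 kcal/mol above the minimum at the reactant end of the path; Si8-H4 measures 2.31 Å (bond order 0.05), S4-H4 measures 1.37 Å (0.92). I note both distances and both bond orders and move on.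

Now the saddle itself. Where does the transition state lie? 59% of the stretch of the path in which the bonds change lies before the transition state. How far have the two changing bonds come there? The two forming and breaking bonds have made 56% of their change in bond order at the transition state, on average: by that measure (under 40% early, over 60% late) it is central; where it lies on the way, in per cent of the stretch, is another measure. How high is it? The climb comes out as a 13.5 kcal/mol barrier in electronic energy above the minimum at the reactant end of the path at B3LYP-D3(BJ)/def2-SVP in the gas phase. Beside it I put a 17.4 kcal/mol barrier in electronic energy above the minimum at the reactant end of the path at ωB97M-V/def2-TZVP//B3LYP-D3(BJ)/def2-SVP in the gas phase.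

I write both down and go on. The bonds to check now are Si8-H4 and S4-H4 once more, at a stop beyond the transition state. 71% of the way along the stretch of the path in which the bonds change, the electronic energy at B3LYP-D3(BJ)/def2-SVP in the gas phase lies 12.7 kcal/mol above the minimum at the reactant end of the path; Si8-H4 measures 1.59 Å (bond order 0.67), S4-H4 measures 1.74 Å (0.31). The path goes on beyond the point at 71% of that stretch: the energy there is still 57.6 kcal/mol above the minimum at the product end of the path. The whole step comes to a -44.9 kcal/mol reaction energy in electronic energy between the minima at the two ends of the path at B3LYP-D3(BJ)/def2-SVP in the gas phase.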